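Start at the reactant end of the path, with every atom still bonded as drawn on the left of this reaction: `Fc1cc(F)cc([C:1]#[N+:5][N-:7][C:2]2=[C:10]([CH3:3])CCC2)c1>>Fc1cc(F)cc(/[CH:1]=[N:5]/[N:7]=[C:2]2/CCC[C:10]2=[CH2:3])c1`. As drawn, from left to right, this step is a [1,6] shift of hydrogen from a methyl group, cis to the dipole on the far carbon of the vinyl group, to the nitrile carbon of an N-vinyl nitrile imine, giving an azine. This shift is one of two rival steps of this nitrile imine, and this calculation does not show it to beat the other, ring closure to a 4H-pyrazole.

Read the left side with me. C1 carries the difluorophenyl ring and is joined by a triple bond to N5, which bears the formal plus charge. N7, the next atom along the chain, bears the formal minus charge and is bonded to C2. C2 belongs to a five-membered ring and is double-bonded to C10, its neighbour in that ring. C10 carries the methyl group, whose carbon is C3, and H3 is one of the three hydrogens on C3. You can trace a chain from C3 through C10, C2, N7 and N5 to C1, and H3 has to pass from one end of that chain to the other.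

Now turn to the right side. There the former H3 is bonded to C1, and C3 is the methylene end of a double bond on the ring. As drawn, H3-C3 breaks and H3-C1 forms. C3-C10 rises to a double bond, C2-N7 rises to a double bond, and C10-C2 drops to a single bond. N5-C1 is drawn triple on the left and double on the right.

You need two conventions for the walk along the path. First, here the level is B3LYP-D3(BJ)/def2-SVP in the gas phase, energies are told in electronic energy and a barrier is measured from the minimum at the reactant end of the path, save where something else is named. Second, the bond orders are of Wiberg's kind, in the IAO basis and the charges are IAO charges.

Keep your eye on H3 and its two carbons, C3 and C1. In the calculation, 5% into the stretch of the path in which the bonds change, the electronic energy at B3LYP-D3(BJ)/def2-SVP in the gas phase stands at 12.4 kcal/mol above the minimum at the reactant end of the path; H3-C1 is 1.97 Å long (bond order 0.06), H3-C3 is 1.11 Å long (0.89).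

Where does the transition state lie? The transition state is reached at 48% of the stretch of the path in which the bonds change.

And how high does it stand? You reach it over a barrier of 22.8 kcal/mol in electronic energy above the minimum at the reactant end of the path at B3LYP-D3(BJ)/def2-SVP in the gas phase. Beside that stands a barrier of 23.5 kcal/mol in electronic energy above the minimum at the reactant end of the path at ωB97M-V/def2-TZVP//B3LYP-D3(BJ)/def2-SVP in the gas phase.

Is this transition state early or late? Early or late is judged here by the bond orders: on average the two forming and breaking bonds have come 47% of their way at the transition state (early under 40%, late over 60%), which makes it central; the place on the way, in per cent of the stretch, is a second measure. Along the path the bonds change in one stage.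

Now look again at H3-C1 and H3-C3. On the computed path, 76% into the stretch of the path in which the bonds change, the electronic energy at B3LYP-D3(BJ)/def2-SVP in the gas phase stands at 11.8 kcal/mol above the minimum at the reactant end of the path; H3-C1 is 1.11 Å long (bond order 0.82), H3-C3 is 1.80 Å long (0.09). From the point at 76% of that stretch the energy has 36.2 kcal/mol yet to fall to the minimum at the product end of the path. For the step as a whole, the calculation gives a -24.4 kcal/mol reaction energy in electronic energy between the minima at the two ends of the path at B3LYP-D3(BJ)/def2-SVP in the gas phase. B3LYP-D3(BJ)/def2-SVP puts this step's reaction energy too high: on the same geometries ωB97M-V/def2-TZVP gives -31.7 kcal/mol.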